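`C/[C:2](N)=[C:5](\N)C[C:3](O)=[O:6]`

The ring in which the bonds change holds four reacting atoms at the saddle point, C2, C5, C3 and O6, in the step `C/[C:2](N)=[C:5](\N)C[C:3](O)=[O:6]>>C[C:2]1(N)[O:6][C:3]2(O)C[C:5]21N`. The class of this step gathers steps that start from one molecule, drawn from a public data set and recomputed at one level, in each of which, as here, a carbon-carbon bond forms, a carbon-oxygen bond forms, a carbon-carbon double bond becomes a single bond and a carbon-oxygen double bond becomes a single bond. The class takes in which changing bonds share an atom and leaves out all else in a structure; in size the members go up to 9 non-hydrogen atoms. The reactant is an open-chain carboxylic acid with five carbons in its chain. C3 is the acid carbon: it carries the hydroxyl group and the double bond to O6, and a methylene group links it to C5. C5 and C2 are joined by the carbon-carbon double bond of the chain, and each of these two carbons bears an amino group. C2 also bears the methyl group that ends the chain. C3-C5 forms across the methylene group, and C2-O6 forms between the methyl-bearing carbon and the carbonyl oxygen. C5-C2 drops to a single bond, and C3-O6 drops to a single bond. The product is bicyclic: a four-membered ring of C2, O6, C3 and C5 shares the new C3-C5 bond with a three-membered ring of C3, the methylene carbon and C5. O6 is now an ether oxygen between C2 and C3. C2 bears the methyl and amino groups, C3 the hydroxyl group and C5 its amino group. One level throughout, B3LYP-D3(BJ)/def2-SVP, gas phase, geometries and harmonic frequencies included; in this class one molecule passes through the saddle point; each barrier is taken from the minimum at the reactant end of the path. Vibrations keep half a quantum each even at absolute zero: the zero-point energy; its change on the way to the saddle point goes into the barrier. This step's barrier goes from 64.5 kcal/mol in electronic energy to 62.8 kcal/mol with zero-point energy: by -1.7 kcal/mol. Four in five of 107 counted steps of the class show a correction from -2.5 kcal/mol to -1.0 kcal/mol, median -1.6 kcal/mol; this step's correction lies inside that range. With 1.6 kcal/mol taken off, the electronic barrier met the barrier with zero-point energy within 0.9 kcal/mol in at least four of five counted steps; the same serves for a further step of the class. Here: 64.5 kcal/mol less 1.6 kcal/mol leaves 62.9 kcal/mol, against 62.8 kcal/mol computed: 0.1 kcal/mol apart, inside the margin.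

How often such an estimate holds was counted on some computed cases of the class; for further cases it may hold less often.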